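`[c:11]1([C:3](=O)[N:4]2CCCC[C@@H]2C)[c:7](-[c:5]2[cH:10]nc(NCC(C)(C)C)c[c:9]2C([F:1])(F)F)[s:2]c([n:8]1)C(NCC(C)(O)C)=O`

Your molecule is built on a thiazole and a pyridine, joined by a single bond between C7 of the thiazole and C5 of the pyridine.

`[c:11]1([C:3](=O)[N:4]2CCCC[C@@H]2C)[c:7](-[c:5]2[cH:10]nc(NCC(C)(C)C)c[c:9]2C([F:1])(F)F)[s:2]c([n:8]1)C(NCC(C)(O)C)=O`

A methylpiperidine ring hangs from the thiazole through an amide at N4, the far carbon of the thiazole holds a second amide, and the pyridine holds a neopentylamino group. Watch the bond C7-C5, the moving part. Behind the energies and coordinates stands the neural network potential OrbMol v2. Next to the axis, S2 is bare, C11 bears an acyl carbon, C10 bears a hydrogen and C9 bears a trifluoromethyl group. What sort of motion is this? The step is a biaryl-type turn through the plane. And what meets on the way? Going through the plane brings C11 past C10 and S2 past C9. A second flat form, C11 beside C9, was left out.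

The forecaster, who saw only the drawing and the motion, reasoned that the trifluoromethyl group and the amide would push the rings far out of plane at the start, with little conjugation to resist and the amide turned well away from the thiazole. It judged this passage the easier of the routes through the plane, as it kept the large groups apart: C3 met only H10, and the amide could turn its thin edge inward. The main strain, it thought, lay between S2 and the fluorines on C9, yet the sulfur carried no substituent and the wide exterior angles of its ring splayed it away. It also supposed that the trifluoromethyl group could rotate until a fluorine straddled the contact, while the bonds bent outward. Regained conjugation offered only a small offset, and reorganising the amide with its methylpiperidine would cost some energy. It therefore settled on a moderate barrier, far below that of a passage forcing the amide past the trifluoromethyl group.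

How far up does the step go? Counting starts at the starting minimum, with gas-phase electronic energy. The calculation shows a climb of 8.6 kcal/mol to the saddle point. A single starting conformer underlies the barrier. On the barrier the forecaster said 12.0 kcal/mol, which is 3.4 kcal/mol too high. The step ends 1.2 kcal/mol above its start, and that leaves 7.4 kcal/mol for the reverse step.

And the shape? The angle between the two ring planes goes from about 55° before the turn to 1° in the transition state and to about 70° after the turn. The guess of 68° for the twist at the start was about 13° too wide. The torsion angle C11-C7-C5-C9 is 180° at the saddle point. Where C11 passes C10, the nearest approach is C3···H10 at 2.14 Å, and at the transition state, where S2 meets C9, S2···F1 is down to 2.85 Å. C3-C11 turns as well on the way. Before the turn C7-C5 is 1.47 Å, at the saddle point 1.49 Å, after the turn 1.47 Å. At the transition state the angle C7-C5-C9 comes to 129°; it is 126° before the turn and 125° after the turn. The potential imitates ωB97M-V in def2-TZVPD.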